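`CCOC(C)(C)[C:5]#[CH:8].C[S:6][OH:2]>>CCOC(C)(C)/[CH:5]=[CH:8]/[S@@:6](C)=[O:2]`

`CC(C)(c1cccc(Cl)c1)[C:5]#[CH:8].C[S:6][OH:2]>>CC(C)(c1cccc(Cl)c1)/[CH:5]=[CH:8]/[S@:6](C)=[O:2]`

The two reactions drawn here belong to one class: read from left to right, each is a syn addition of a sulfenic acid to an alkyne over five centres, giving the vinyl sulfoxide.

One group on the alkyne is swapped: the ethoxy member carries an ethoxy group, bonded through its oxygen, and the 3-chlorophenyl member carries a benzene ring with chlorine meta to the point of attachment. In both, this group is attached to a carbon that also holds two methyl groups and is bonded to C5. The changed group therefore stands on no atom that gains or loses a bond: it is on the neighbour of C5, one carbon removed from the reacting atoms.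

Both alkynes are terminal, with C5 as the inner carbon and C8 as the end carbon with its own hydrogen. The partner in both is the same sulfenic acid: S6 carries a methyl group and O2, and O2 carries H2. The five centres are C5, C8, S6, O2 and H2. Two bonds form, C5-H2 and C8-S6, and O2-H2 breaks. The C5-C8 triple bond is drawn as a double bond in the product, and so is the S6-O2 single bond. Each product is a vinyl sulfoxide: S6 carries the methyl group, O2 and C8, and the alkene is drawn with S6 and the substituted carbon on opposite sides.

Both media use one set of geometries, optimised in the gas phase; the kind of energy and the level stay the same throughout: electronic energy, at B3LYP-D3(BJ)/def2-SVP; a barrier means, for both members, the height above the separated molecules; which barrier is the lower is said only for gaps over 1.0 kcal/mol.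

For the ethoxy member the barrier in the gas phase is 6.9 kcal/mol, for the 3-chlorophenyl member it is 8.5 kcal/mol: the ethoxy member has the lower barrier, by 1.6 kcal/mol.

The barriers in a conductor-like polarizable continuum model of toluene are 8.5 kcal/mol for the ethoxy member and 10.1 kcal/mol for the 3-chlorophenyl member; the gap is 1.6 kcal/mol, and the lower barrier is the ethoxy member's.

From the gas phase to the conductor-like model of toluene the ethoxy member's barrier moves by +1.6 kcal/mol and the 3-chlorophenyl member's by +1.6 kcal/mol; the gap, the 3-chlorophenyl member's barrier less the ethoxy member's, stays at +1.6 kcal/mol: unchanged to the tenth.

Across 274 counted pairs of 197 reactions in this class, a single barrier moves by a median of 1.8 kcal/mol, the gap of a pair by a median of 0.2 kcal/mol, signs left aside; eight of ten gaps stay within 0.4 kcal/mol; of the 119 pairs with a called gap in the gas phase the order is the same in the conductor-like model of toluene for 111, the other way round for none and too close to call for 8; the class's count takes in this pair too.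

If a further pair of this class is in question, the gap in the conductor-like model of toluene is estimated as the gap in the gas phase, plus or minus 0.4 kcal/mol in eight cases of ten; against a gap's 0.2 kcal/mol, a barrier's own median move is 1.8 kcal/mol: twice as much or more; what is counted is what the change of medium does to a pair's gap, not the error of the continuum model.

This pair's gap moves by 0.0 kcal/mol, within the allowance of 0.4 kcal/mol; and the order stands: the lower barrier is the ethoxy member's in the gas phase and in the conductor-like model of toluene.

How often such an estimate holds was counted on some computed cases of the class; for further cases it may hold less often.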